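`CC[C:9](=[O:3])/[CH:5]=[C:2](/C)[O:6][C:7](=O)OC>>CC/[C:9]([O:3][C:7](=O)OC)=[CH:5]/[C:2](C)=[O:6]`

`CC[C:9](=[O:3])/[CH:5]=[C:2](/C)[O:6][C:7](=O)OC(C)C>>CC/[C:9]([O:3][C:7](=O)OC(C)C)=[CH:5]/[C:2](C)=[O:6]`

As drawn, from left to right, either reaction is a 1,5-shift of an acyl group between the two oxygens of an enol ester of a 1,3-dicarbonyl compound.

The single change: the methoxy member has a methoxy group on C7 where the isopropoxy member has an isopropoxy group. Everything else in the two drawings is the same. Each reactant is an open chain. C9 carries an ethyl group and the ketone oxygen O3, and it is bonded to C5, a vinylic carbon with one hydrogen. C5 is double-bonded to C2, which carries a methyl group and the enol oxygen O6. O6 is bonded to C7, the carbonyl carbon of a carbonate, and the varied group supplies the carbonate's third oxygen.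

In both reactions O3-C7 forms and O6-C7 breaks. Along the chain, C9-C5 rises to a double bond, C5-C2 drops to a single bond, C2-O6 rises to a double bond and O3-C9 drops to a single bond. The varied group sits directly on C7, the atom that gains one bond and loses another. Each product has the carbonate on O3, now the enol oxygen at C9, and C2 with O6 is a methyl ketone.

The geometries come from the gas phase for both media; the kind of energy and the level stay the same throughout: electronic energy, at B3LYP-D3(BJ)/def2-SVP; for either member a barrier is the height above the reactant at its lowest located minimum; two barriers that lie 1.0 kcal/mol or less apart count as too close to call. In the gas phase, the methoxy member has a barrier of 17.1 kcal/mol and the isopropoxy member one of 18.0 kcal/mol: 0.9 kcal/mol apart, and so too close to call. In a conductor-like polarizable continuum model of acetonitrile one finds a barrier of 16.7 kcal/mol for the methoxy member and of 17.9 kcal/mol for the isopropoxy member; between the two lies a gap of 1.2 kcal/mol, the methoxy member being the lower. From the gas phase to the conductor-like model of acetonitrile the methoxy member's barrier moves by -0.4 kcal/mol and the isopropoxy member's by -0.1 kcal/mol; taken as the isopropoxy member's barrier less the methoxy member's, the gap is +0.9 kcal/mol in the gas phase and +1.2 kcal/mol in the conductor-like model of acetonitrile, a move of 0.3 kcal/mol. Over 311 counted pairs, made of 235 reactions of this class, the same change of medium moves a barrier by 0.5 kcal/mol in the median and a pair's gap by 0.3 kcal/mol, sizes without sign; eight of ten gaps move by 0.8 kcal/mol or less; the order that is called in the gas phase, in 175 pairs, stands in the conductor-like model of acetonitrile in 149, is turned round in none and is too close to call in 26; the count holds this pair too. When a further pair of the class is taken up, take the gap in the gas phase as the estimate of the gap in the conductor-like model of acetonitrile, usually to within 0.8 kcal/mol; a single barrier moves further, though by less than twice as much: 0.5 kcal/mol in the median against 0.3 kcal/mol; none of these numbers says how accurate the continuum model is. Here the gap moves by 0.3 kcal/mol and so lies within the 0.8 kcal/mol that eight of ten keep; in the gas phase the two are too close to call; in the conductor-like model of acetonitrile the methoxy member has the lower barrier.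

How often such an estimate holds was counted on some computed cases of the class; for further cases it may hold less often.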